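The reactant side of `N[C:3]#[C:2][CH:8](N)N>>N[C:8](N)=[CH:2][C-:3]=[NH2+]` is an alkyne whose triple bond carries an amino group at one end and, at the other, a saturated carbon holding two amino groups and one hydrogen. In the step that hydrogen passes to the neighbouring alkyne carbon: C2-H8 forms and C8-H8 breaks. The product is drawn with a carbon-carbon double bond next to a formally negative carbon joined to an iminium nitrogen.

In the order reactant end of the path, transition state, product end, the bonds that change have these Wiberg orders (IAO basis, at B3LYP-D3(BJ)/def2-SVP): C2-H8 0.00, 0.37, 0.93; C8-H8 0.91, 0.45, 0.00; C2-C3 2.68, 1.89, 1.34; C8-C2 1.02, 1.19, 1.42; the bond from C3 to its nitrogen also changes, from single to double in the drawing.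

Over the bonds that form or break (C2-H8 and C8-H8), and not over those that only change their order, the synchronicity at the transition state comes to 0.88; at 1 all of them would have gone through the same share of their change in bond order.

Again reactant end, transition state, product end of the path: the named atoms' IAO charges, at B3LYP-D3(BJ)/def2-SVP, in e: C3 0.03, -0.13, -0.22; C2 -0.16, -0.28, -0.32; H8 0.11, 0.10, 0.07; C8 0.11, 0.24, 0.29.

C3 is the alkyne carbon that bears the single amino group, and in the product drawing it holds the formal negative charge beside the iminium nitrogen; among the named atoms C3 has become more negative by 0.16 e on the way to the transition state, more than any other. C8 is the carbon with the two amino groups, the one from which H8 departs, and it is drawn with a double bond to C2 in the product; on the way to the transition state C8 has become more positive by 0.13 e: the largest such shift among the named atoms. By the transition state the larger part of the shift in charge on the named atoms has taken place.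

Added up over the changing bonds that end at one atom, the Wiberg orders at the reactant end of the path, at the transition state and at the product end come to: C8 (C8-H8 and C8-C2): 1.93, 1.64, 1.42, at the transition state neither lowest nor highest by as much as 0.10.

For the passage of H8 across the three-membered ring of C8, C2 and H8 at the saddle point, the calculation gives a barrier in electronic energy above the minimum at the reactant end of the path at ωB97M-V/def2-TZVP//B3LYP-D3(BJ)/def2-SVP in the gas phase that comes to 48.6 kcal/mol.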